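Read from `C[Si](C)(C)O[C:8](/[CH:3]=[CH:4]\[CH:1]=[CH2:9])=[CH2:6]>>C[Si](C)(C)O[C:8]1=[CH:3][CH:4]=[CH:1][CH2:9][CH2:6]1`, the bond to be made is C9-C6, and none of the drawn bonds has to be broken outright. The step drawn here, read from left to right, is a 6 pi electrocyclic ring closure. The reactant `[CH2:9]=[CH:1]/[CH:4]=[CH:3]\[C:8](=[CH2:6])O[Si](C)(C)C` is an open chain of six carbon atoms, running C6, C8, C3, C4, C1, C9. Three double bonds are drawn in it, C8-C6, C4-C3 and C9-C1, and the single bonds C3-C8 and C1-C4 separate them. C8 and C1 stand cis across C4-C3 as drawn. The two ends of the chain, C6 and C9, are methylene carbons with two hydrogens each, and C3, C4 and C1 bear one hydrogen each. C8 bears no hydrogen; it carries the oxygen of a trimethylsilyl ether, and that oxygen is joined to a silicon atom with three methyl groups. The new bond C9-C6 joins the two methylene ends. C9-C1 drops to a single bond, C4-C3 drops to a single bond, and C8-C6 drops to a single bond. C3-C8 rises to a double bond, and C1-C4 rises to a double bond. The silicon atom, its methyl groups and the carbon-oxygen bond at C8 stay as drawn. The product `C[Si](C)(C)O[C:8]1=[CH:3][CH:4]=[CH:1][CH2:9][CH2:6]1` is a ring of six carbon atoms, a cyclohexadiene closed by C9-C6: C6 and C9 are now neighbouring ring methylene groups, and C8 is a ring alkene carbon that still bears the silyl ether oxygen. The geometries come from B3LYP-D3(BJ)/def2-SVP; the barriers, electronic energies in the gas phase, count from the reactant at its lowest located minimum. -0.4 kcal/mol: by so much this step's barrier moves from M06-2X/def2-TZVP, 30.9 kcal/mol, to ωB97M-V/def2-TZVP, 30.5 kcal/mol. Its class, 171 steps computed alike, has a median of -0.4 kcal/mol for that change, with eight of ten from -1.0 kcal/mol to +0.2 kcal/mol: this step lies inside that span. A small median move, -0.4 kcal/mol: on a next step of this class computed alike allow for 0.6 kcal/mol around the barrier at M06-2X/def2-TZVP with the median added: so near the sum came to the barrier at ωB97M-V/def2-TZVP in eight of ten or more of these steps. Held against this step: the sum, 30.5 kcal/mol, lies 0.0 kcal/mol from the barrier at ωB97M-V/def2-TZVP, 30.5 kcal/mol: inside the allowance.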